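The groups can be read straight off the drawing in `N[C@H:4]([CH:3]=O)[C@@H:8](O)[CH2:9]O>>N/[CH:4]=[CH:8]\O.O=[CH:3][CH2:9]O`: C4 carries an amino group and the aldehyde carbon C3, and its neighbour C8 carries a hydroxyl group and C9, the carbon of a hydroxymethyl group. A carbon-carbon bond forms, two carbon-carbon bonds break and a carbon-carbon single bond becomes a double bond: this pattern the step shares with the other members of its class, steps that start from one molecule, all from two public data sets, all recomputed at one level. The class takes in which changing bonds share an atom and leaves out all else in a structure; in size the members go up to 10 non-hydrogen atoms. The starting molecule is one open chain of four carbons, running C3, C4, C8, C9, with an aldehyde at the C3 end and a primary alcohol at the C9 end. The two inner carbons, C4 and C8, each bear one hydrogen as well and are drawn as stereocentres. C3 and C9, the two ends of the chain, are the atoms that meet: C9-C3 forms. C8-C9 breaks, C4-C3 breaks, and the chain is cut into two molecules of two carbons each. C8-C4 rises to a double bond. At the saddle point the reacting atoms C3, C4, C8 and C9 form a ring of four atoms. One product is an alkene: C4 now bears the amino group and one hydrogen on the new double bond, and C8 the hydroxyl group and one hydrogen. The other is a small hydroxy aldehyde, in which the aldehyde carbon C3 now bears C9. In this class one molecule passes through the saddle point; its barriers here are measured from the minimum at the reactant end of the path, at B3LYP-D3(BJ)/def2-SVP, gas phase, on that level's own geometries and harmonic frequencies. A barrier with zero-point energy is the electronic barrier plus the change in the energy that vibrations retain at absolute zero. For this step the calculation gives 61.5 kcal/mol in electronic energy and 59.4 kcal/mol with zero-point energy: its correction is -2.1 kcal/mol. 406 steps of the class are counted: their median correction is -2.8 kcal/mol, and four of five run from -3.8 kcal/mol to -2.0 kcal/mol; this step's correction lies inside that range. For a further step of the class: its electronic barrier less 2.8 kcal/mol, margin 1.0 kcal/mol: enough in at least four of five counted steps. Checked on this step itself: 58.7 kcal/mol from the rule, 59.4 kcal/mol from the calculation, a distance of 0.7 kcal/mol, inside the margin.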